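We have two bonds to make in `Fc1cccc([N:1]=[N+:8]=[N-:4])c1.CO/[CH:5]=[CH:3]/C=O>>CO[C@@H:5]1[N:4]=[N:8][N:1](c2cccc(F)c2)[C@H:3]1C=O`: N1-C3 and N4-C5. Nothing breaks outright as drawn. C3-C5 drops to a single bond, and N1-N8 drops to a single bond. Let us note what each atom carries: N1 bears the fluorinated aryl ring, C5 bears the methoxy group and C3 bears the aldehyde group. The new ring runs through N1, N8, N4, C5 and C3, five atoms in all. The step drawn here, read from left to right, is a 1,3-dipolar cycloaddition of an azide to an alkene. In the optimised transition state the reacting atoms form a ring of five atoms, and the carbonyl group on C3 is s-trans, with its oxygen on the side of its bond to C3 away from the double bond C3-C5.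

So what do we write on the board when someone asks for the barrier of this one saddle point? How high does it stand, and how far does that number move when we change the kind of energy, or the level on the same structures?

We need a convention before we quote anything: unless the sentence names something else, read every energy as electronic energy at ωB97M-V/def2-TZVP on geometries from B3LYP-D3(BJ)/def2-SVP in the gas phase and every barrier as measured from the separated molecules. On that footing the calculation finds a barrier that comes to 24.7 kcal/mol in electronic energy above the separated molecules at ωB97M-V/def2-TZVP//B3LYP-D3(BJ)/def2-SVP in the gas phase.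

Now we go through the kinds of energy, one at a time. Zero-point energy comes in next, and we write down a barrier that comes to 25.1 kcal/mol in electronic energy with zero-point energy above the separated molecules at ωB97M-V/def2-TZVP//B3LYP-D3(BJ)/def2-SVP in the gas phase. The barrier, counted from the separated molecules, moves by 0.4 kcal/mol when electronic energy with zero-point energy takes the place of electronic energy at B3LYP-D3(BJ)/def2-SVP in the gas phase: the two values count as about the same.

The enthalpy of activation is the enthalpy of the saddle point minus that of the separated reactants, with zero-point energy, thermal energy and the pressure-volume term included at both ends. For this step we have a barrier that comes to 24.8 kcal/mol in enthalpy above the separated molecules at ωB97M-V/def2-TZVP//B3LYP-D3(BJ)/def2-SVP in the gas phase.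

Free energy is the next entry, and the calculation places a barrier that comes to 37.8 kcal/mol in free energy (harmonic, 1 atm) above the separated molecules at ωB97M-V/def2-TZVP//B3LYP-D3(BJ)/def2-SVP in the gas phase. The barrier, counted from the separated molecules, rises by 13.1 kcal/mol when free energy (harmonic, 1 atm) takes the place of electronic energy at B3LYP-D3(BJ)/def2-SVP in the gas phase. Let us now treat the low modes differently, which puts on the board a barrier that comes to 38.8 kcal/mol in free energy (low modes after Grimme, 1 atm) above the separated molecules at ωB97M-V/def2-TZVP//B3LYP-D3(BJ)/def2-SVP in the gas phase.

The standard state remains. The harmonic route arrives at a barrier that comes to 35.9 kcal/mol in free energy (harmonic, 1 M) above the separated molecules at ωB97M-V/def2-TZVP//B3LYP-D3(BJ)/def2-SVP in the gas phase. The Grimme route arrives at a barrier that comes to 36.9 kcal/mol in free energy (low modes after Grimme, 1 M) above the separated molecules at ωB97M-V/def2-TZVP//B3LYP-D3(BJ)/def2-SVP in the gas phase.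

Now we leave the kind of energy alone and ask what the method itself does to the number. Keeping the structures of the saddle point and of the minima on both sides as B3LYP-D3(BJ)/def2-SVP gave them, the barrier in electronic energy above the separated molecules in the gas phase is 18.4 kcal/mol at B3LYP-D3(BJ)/def2-SVP, 22.7 kcal/mol at B3LYP-D3(BJ)/def2-TZVP, 24.0 kcal/mol at ωB97X-D/6-311+G(d,p), 27.2 kcal/mol at ωB97X-D/def2-TZVP and 24.7 kcal/mol at ωB97M-V/def2-TZVP. We take each against the level of the geometry in turn. To begin with, going from B3LYP-D3(BJ)/def2-SVP to B3LYP-D3(BJ)/def2-TZVP//B3LYP-D3(BJ)/def2-SVP, in electronic energy in the gas phase, raises the barrier, counted from the separated molecules, by 4.3 kcal/mol. For the next pair, going from B3LYP-D3(BJ)/def2-SVP to ωB97X-D/6-311+G(d,p)//B3LYP-D3(BJ)/def2-SVP, in electronic energy in the gas phase, raises the barrier, counted from the separated molecules, by 5.6 kcal/mol. For the remaining pair, going from B3LYP-D3(BJ)/def2-SVP to ωB97X-D/def2-TZVP//B3LYP-D3(BJ)/def2-SVP, in electronic energy in the gas phase, raises the barrier, counted from the separated molecules, by 8.8 kcal/mol.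

Where does the step lead?

The step shows a reaction energy that comes to -11.9 kcal/mol in electronic energy between the minima at the two ends of the path at B3LYP-D3(BJ)/def2-SVP in the gas phase.

We also record a reaction energy that comes to -18.5 kcal/mol in electronic energy between the minima at the two ends of the path at ωB97M-V/def2-TZVP//B3LYP-D3(BJ)/def2-SVP in the gas phase.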